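Bonds to make, and bonds to take down in order, in `C[N-:1][N+:4]#[C:8]C(F)(F)F.CO[CH:2]=[CH2:3]>>CO[C@@H:2]1[N:1](C)[N:4]=[C:8](C(F)(F)F)[CH2:3]1`: C8-C3 forms, N1-C2 forms, C8-N4 drops to a double bond, and C3-C2 drops to a single bond. Nothing is cut outright: every atom of both molecules ends up in the product, and no hydrogen moves.

Left-hand molecule: a chain of three heavy atoms, N1, N4 and C8. N1 carries a methyl group and the formal minus charge. N4 carries the formal plus charge and sits between N1 and C8. C8 carries the trifluoromethyl group and is tied to N4 by a triple bond. Right-hand molecule: methyl vinyl ether, where C2 carries the methoxy group through its oxygen and is double-bonded to C3, the methylene end.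

Now count neighbours. N1 goes from two heavy neighbours to three, and so does C8, so the two ends of the chain are the atoms that take on new bonds. N4 keeps its two. N1-N4 is a single bond as drawn on both sides. C2 and C3 each gain one heavy neighbour. The pairing as drawn is specific: the methylated nitrogen end meets the carbon bearing the methoxy group, and the carbon bearing the trifluoromethyl group meets the methylene end.

Product: the ring runs C2, N1, N4, C8, C3 and back to C2, five atoms, with the two nitrogens next to each other. The formal charges are gone. N1 is a neutral nitrogen with three single bonds, and C3 is a methylene between C8 and C2. C2 becomes a stereocentre, carrying hydrogen, the methoxy group, N1 and C3. At the transition state the reacting atoms form a ring of five atoms: C2, N1, N4, C8 and C3.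

Energies are electronic, at B3LYP-D3(BJ)/def2-SVP; the barrier is counted from the complex of the two partners; each number in a solvent rests on single points at the gas-phase geometries and is set against the gas phase; 0.5 kcal/mol or less counts as about the same. For this step the calculation gives a barrier of 7.5 kcal/mol in the gas phase. With the conductor-like model, acetonitrile raises the barrier by 0.3 kcal/mol; toluene raises it by 0.1 kcal/mol: both count as about the same as in the gas phase. With SMD, acetonitrile raises the barrier by 0.2 kcal/mol; toluene raises it by 0.2 kcal/mol: both count as about the same as in the gas phase. The conductor-like model and SMD lie within 0.5 kcal/mol of each other in the barrier, for each solvent. By charge is meant the IAO charge. As drawn, the labelled atoms are N1, N4 and C8 of the three-atom chain plus C2 and C3 of the vinyl unit; at them C8-C3 and N1-C2 form, C8-N4 drops to a double bond and C3-C2 drops to a single bond. Signs aside, the labelled atoms bear 0.12 e less charge at the transition state than at the reactant end of the path. In every 100 steps computed alike whose labelled atoms bear over 0.10 e less charge, signs aside, at the transition state, acetonitrile in the conductor-like model lowers the barrier in 31, raises it in 34 and leaves it about the same in 35: this step belongs to the 35 with about the same barrier; in SMD acetonitrile leaves this step's barrier about the same.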